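One bond has to be made and one has to be broken in `C[C:7]#[N+:2][N-:3][C:4](c1ccoc1)=[C:8](C)[CH3:1]>>C/[CH:7]=[N:2]/[N:3]=[C:4](/c1ccoc1)[C:8](C)=[CH2:1]`: H1-C7 forms and H1-C1 breaks. In the reactant, C7 carries a methyl group and is triply bonded to N2, which bears a formal positive charge. N3, the next atom along the chain, bears a formal negative charge. N3 is joined to C4, which holds a furan ring and is doubly bonded to C8. C8 carries two methyl groups, and the carbon of one of them, C1, holds H1. The chain C1, C8, C4, N3, N2, C7 has six atoms, and H1 has to pass from one end of it to the other. The step drawn here, read from left to right, is a [1,6] shift of hydrogen from a methyl group, cis to the dipole on the far carbon of the vinyl group, to the nitrile carbon of an N-vinyl nitrile imine, giving an azine. This shift is one of two rival steps of this nitrile imine, and this calculation does not show it to beat the other, ring closure to a 4H-pyrazole.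

The drawn product carries the former H1 on C7, and N2 and N3 have lost their formal charges. C7 now bears one hydrogen atom and one methyl group, and C1 has become a methylene end on C8. In the drawing, C1-C8 rises to a double bond, C4-N3 rises to a double bond and C8-C4 drops to a single bond, while the triple bond N2-C7 of the reactant appears as a double bond in the product. N2-N3 is drawn single on both sides. The furan ring is drawn alike on both sides, and no new ring appears in the step as drawn.

Here the level is B3LYP-D3(BJ)/def2-SVP in the gas phase, energies are told in electronic energy and a barrier is measured from the minimum at the reactant end of the path, save where something else is named. Bond orders are Wiberg bond orders in the IAO basis. The two bonds to follow along the path are those at H1, namely H1-C1 and H1-C7. For this pair, the point at 6% of the stretch of the path in which the bonds change has an electronic energy at B3LYP-D3(BJ)/def2-SVP in the gas phase of 8.6 kcal/mol above the minimum at the reactant end of the path, with 1.96 Å for H1-C7 (bond order 0.06), 1.11 Å for H1-C1 (0.88). Where does the transition state lie? 49% of the stretch of the path in which the bonds change lies before the transition state. How high does it stand? The climb to it comes out as an 18.2 kcal/mol barrier above the minimum at the reactant end of the path, in electronic energy at B3LYP-D3(BJ)/def2-SVP in the gas phase, beside a 21.5 kcal/mol barrier above the minimum at the reactant end of the path, in electronic energy at ωB97M-V/def2-TZVP//B3LYP-D3(BJ)/def2-SVP in the gas phase. How far have the bond changes come there? Judged by how far the bond changes have come at the transition state, 45% on average (under 40% early, over 60% late), the transition state is central; the per cent of the stretch says where it lies on the way, which is another measure. The path runs in one stage. Then H1 is the atom to look at once more, between C1 and C7: the point at 97% of the stretch of the path in which the bonds change has an electronic energy at B3LYP-D3(BJ)/def2-SVP in the gas phase of 1.9 kcal/mol above the minimum at the reactant end of the path, with 1.10 Å for H1-C7 (bond order 0.87), 2.01 Å for H1-C1 (0.04). At 97% of that stretch the path is not yet at its end: the energy there lies 26.3 kcal/mol above the minimum at the product end of the path. The step has a reaction energy of -24.4 kcal/mol between the minima at the two ends of the path, in electronic energy at B3LYP-D3(BJ)/def2-SVP in the gas phase.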